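`[CH2:4]=[N+:9]=[N-:6].C/[CH:5]=[CH:8]/Sc1ccccc1>>C[C@H:5]1[N:6]=[N:9][CH2:4][C@@H:8]1Sc1ccccc1`

`[CH2:4]=[N+:9]=[N-:6].C/[CH:8]=[CH:5]/C>>C[C@H:8]1[CH2:4][N:9]=[N:6][C@@H:5]1C`

Read from left to right, both reactions drawn here are of one class: each is a 1,3-dipolar cycloaddition of a diazo compound to an alkene.

A single group separates the two reactions: C8 of the alkene carries a phenylthio group in the phenylthio member and a methyl group in the methyl member. The other partner in both is diazomethane, in which the carbon C4 is doubly bonded to the central nitrogen N9, which bears a formal positive charge, and N9 is doubly bonded to the terminal nitrogen N6, which bears a formal negative charge. The alkene has a double bond between C8 and C5, and C5 carries a methyl group in each member. In the phenylthio member, sulfur is attached directly to C8 and the phenyl ring is attached to sulfur. Two bonds form in both members: C4-C8 joins the diazo carbon to one alkene carbon, and N6-C5 joins the terminal nitrogen to the other. C8-C5 drops to a single bond, and C4-N9 drops to a single bond. The varied group thus stands on an atom that gains a bond, and C5 is its neighbour. Each product is a five-membered ring of C4, C8, C5, N6 and N9, with its two nitrogen atoms doubly bonded to each other and stereocentres at C5 and C8.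

Both members' barriers are counted from the separated molecules; no lower barrier is named where the two lie within 1.0 kcal/mol; the kind of energy and the level stay the same throughout: electronic energy, at B3LYP-D3(BJ)/def2-SVP; the geometries come from the gas phase for both media. In the gas phase one finds a barrier of 13.3 kcal/mol for the phenylthio member and of 15.4 kcal/mol for the methyl member; between the two lies a gap of 2.1 kcal/mol, the phenylthio member being the lower. For the phenylthio member the barrier in a conductor-like polarizable continuum model of toluene is 13.5 kcal/mol, for the methyl member it is 15.9 kcal/mol: the phenylthio member has the lower barrier, by 2.4 kcal/mol. The change from the gas phase to the conductor-like model of toluene moves the phenylthio member's barrier by +0.2 kcal/mol and the methyl member's by +0.5 kcal/mol; with its sign, as the methyl member's barrier less the phenylthio member's, the gap reads +2.1 kcal/mol and then +2.4 kcal/mol: a move of 0.3 kcal/mol. Over 121 counted pairs, made of 138 reactions of this class, the sizes of the moves have these medians: 0.5 kcal/mol for a barrier, 0.3 kcal/mol for a gap; for eight of ten gaps the move is 0.6 kcal/mol or less; of the 101 pairs whose gap is called in the gas phase, the order in the conductor-like model of toluene is the same in 100, the reverse in none and too close to call in 1; this pair is among those counted. Where a further pair of the class comes in, take the gap in the gas phase as the estimate of the gap in the conductor-like model of toluene, usually to within 0.6 kcal/mol; the barriers themselves move somewhat further: 0.5 kcal/mol in the median against 0.3 kcal/mol, less than twice as far; these numbers leave aside how near the continuum model comes to the truth. This pair's gap moves by 0.3 kcal/mol, within the allowance of 0.6 kcal/mol; the order of the two holds, with the phenylthio member the lower in the gas phase as in the conductor-like model of toluene.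

How often such an estimate holds was counted on some computed cases of the class; for further cases it may hold less often.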